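Read on the labelled atoms of `CC(=O)c1ccc([C@H:3](C)[c:4]2[n:2][o:6][c:1](=O)[o:7]2)cc1>>CC(=O)c1ccc([C@H:3](C)[N:2]=[C:4]=[O:7])cc1.O=[C:1]=[O:6]`, C3-N2 has to form, and C3-C4, N2-O6 and C1-O7 have to break. The step drawn here, read from left to right, is a loss of carbon dioxide from a dioxazolone to an isocyanate (the Lossen type).

The reactant, `CC(=O)c1ccc([C@H:3](C)[c:4]2[n:2][o:6][c:1](=O)[o:7]2)cc1`, holds a five-membered ring of C4, N2, O6, C1 and O7. In that ring N2 stands between C4 and O6, and O7 stands between C4 and C1. C1 also bears a carbonyl oxygen outside the ring, and neither N2 nor C4 carries a hydrogen. The one substituent on the ring is attached at C4 through C3. C3 is a stereocentre, and its other three partners are a hydrogen, a methyl group and a benzene ring, which has an acetyl group para to C3.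

The side of the products has two molecules. The isocyanate `CC(=O)c1ccc([C@H:3](C)[N:2]=[C:4]=[O:7])cc1` has N2 bonded to C3, and C4 stands between N2 and O7 with no further partner. Carbon dioxide, `O=[C:1]=[O:6]`, consists of C1, O6 and the former carbonyl oxygen. C3 passes from C4 to N2, and its new neighbour is a nitrogen where the reactant has a ring carbon. The ring is cut at two places, N2-O6 and C1-O7, and the pieces part as two separate units. In the isocyanate, C4-O7 rises to a double bond. In carbon dioxide, O6-C1 rises to a double bond.

The comparison is of electronic energies in the gas phase; both levels are run on one set of geometries, from B3LYP-D3(BJ)/def2-SVP; by reaction energy is meant the difference between the separate, relaxed molecules of the two sides. The reaction energy of this step is -40.1 kcal/mol at B3LYP-D3(BJ)/def2-SVP, -44.4 kcal/mol at B3LYP-D3(BJ)/def2-TZVP; that is a shift of -4.3 kcal/mol. Over 256 counted steps of this class, shifts run from -4.5 kcal/mol to -3.5 kcal/mol in eight cases of ten, with a median of -3.9 kcal/mol; among those counted, this step lies inside that span. As to a further step of the class, the class's rule gives that step's reaction energy at B3LYP-D3(BJ)/def2-TZVP as the one at B3LYP-D3(BJ)/def2-SVP less 3.9 kcal/mol, give or take 0.6 kcal/mol (how far that span reaches from its median); what the margin covers is the shift's spread among the counted steps, not the error of either level. Applied to this step, the rule turns -40.1 kcal/mol into -44.0 kcal/mol (less 3.9 kcal/mol); at B3LYP-D3(BJ)/def2-TZVP the calculation gives -44.4 kcal/mol; the difference, 0.4 kcal/mol, is inside the margin.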